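How high is the barrier for this step? I turn to the drawing first.

`[Au+:6]<-1(<-[P:4](C(C)(C)C)(C)C(C)(C)C)<-[C:7](C)#[C:5]1c1cccc(c1[OH:1])[O:3]Cc1nnn(c1)C/C=C(\C)CCC=C(C)C>>[Au:6]([c:5]1c2c([oH+:1][c:7]1C)c(ccc2)[O:3]Cc1nnn(C/C=C(\C)CCC=C(C)C)c1)<-[P:4](C(C)(C)C)(C(C)(C)C)C`

Behind the energies and coordinates stands OrbMol v2, a neural network potential. I read the start. Arrows mark ligand atoms that lend electrons to the metal, and neighbouring carbons with arrows are held side-on as one unit. Here Au6 carries P4 and the alkyne C5-C7. The ligands on Au6 at the start include di-tert-butylmethylphosphine. C7 carries a methyl group, and C5 sits on a benzene ring. The ring carbon beside that attachment holds the hydroxyl O1-H1. The next ring carbon holds the ether oxygen O3, which leads through a methylene to a triazole with a terpene chain at its far end.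

Now I read the end of the step. I find a benzofuran. Au6 sits on C5, the methyl group stays on C7, and H1 stays on O1, which now carries the positive charge. P4 stays on Au6. The ether arm with its triazole comes along untouched. The step is the closure of a five-membered ring by a neighbouring heteroatom on a gold-bound alkyne. As drawn, C7-O1 forms while Au6-C7 breaks.

The drawing leaves the shape open, and I ask my way through it. How far apart are C7 and O1 as the ring closes? At the saddle point C7-O1 is 1.85 Å, in the product form 1.55 Å. How far has Au6 left C7 by then? Au6-C7 passes from 2.28 Å in the reactant form to 2.96 Å in the transition structure and to 3.04 Å in the product form. What happens between Au6 and C5? In the reactant form Au6-C5 is 2.28 Å, at the transition state 2.09 Å, in the product form 2.07 Å. How does Au6 swing around C5? The angle Au6-C5-C7 is 74° in the reactant form, 121° at the saddle and 126° in the product form. What does the alkyne do? C5-C7 runs from 1.22 Å through 1.29 Å at the saddle point to 1.32 Å. Does P4 stay in line with Au6 and C5? The angle P4-Au6-C5 is 178° at the saddle point and 179° in the product form. Where does H1 sit relative to O3? In the reactant form H1···O3 is 2.1 Å, at the saddle point 2.6 Å, in the product form 2.7 Å.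

Now I turn to the energies. OrbMol v2 approximates ωB97M-V/def2-TZVPD, and a small network trained at this level on like steps corrected its electronic energies. The system bears a single positive charge overall, and no counterion was included. Barriers count from the starting minimum, in gas-phase electronic energy. The path crosses a saddle point 21.3 kcal/mol above the start. The barrier comes from a single starting conformer. Counted from the start, the final form is 19.1 kcal/mol higher. How deep is the well at the end? In one direction, forward or back, the barrier is near the error of the method. Zero-point energy is left out of the electronic energies. With zero-point energy the reverse barrier lies under one kcal/mol. The remaining steps of the cycle were not computed.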